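`CC(C)O[C@H:7]1[CH:1]=[CH:4][S:8]1`

Reading the reactant around its ring, the isopropoxy group sits through its oxygen on C7, and C7 also carries one hydrogen. C7 is the saturated carbon of the ring and, as drawn, its stereocentre. It is bonded to the sulfur S8 on one side and to C1 on the other. C1 and C4 each carry one hydrogen and share the ring's double bond, and C4 closes the four-membered ring through its single bond to S8. So the oxygen substituent stands directly on one of the two carbons attached to sulfur, while the other carbon on sulfur, C4, is an alkene carbon. The step as drawn is `CC(C)O[C@H:7]1[CH:1]=[CH:4][S:8]1>>CC(C)O/[CH:7]=[CH:1]/[CH:4]=[S:8]`.

Going across the arrow, one ring bond is lost: S8-C7 breaks, and the product is an open chain of C7, C1, C4 and S8, with the isopropoxy group at one end and sulfur at the other. S8-C4 rises to a double bond, which leaves sulfur as a terminal atom. C1-C7 rises to a double bond as well, and C4-C1 drops to a single bond. Each of the three carbons keeps its one hydrogen and the isopropoxy group stays untouched, so the product is an isomer of the reactant. The stereocentre at C7 is gone in the product, where C7 has become an alkene carbon, and the double bond between C7 and C1 is drawn trans, with the oxygen and C4 on opposite sides. How high is the barrier to this opening?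

Each number in a solvent rests on single points at the gas-phase geometries, in electronic energy at B3LYP-D3(BJ)/def2-SVP, and is set against the gas phase; the barrier is counted from the minimum at the reactant end of the path; up to 0.5 kcal/mol counts as about the same. For this ring opening, the calculation gives a barrier of 6.6 kcal/mol in the gas phase. For acetonitrile, the conductor-like model lowers the barrier by 2.3 kcal/mol; SMD lowers it by 2.4 kcal/mol. For toluene, the conductor-like model lowers the barrier by 1.2 kcal/mol; SMD lowers it by 1.2 kcal/mol. Acetonitrile leaves the barrier 1.1 kcal/mol below where toluene leaves it, both in the conductor-like model. Charges are IAO charges. The labelled atoms are the ring carbons C7, C1 and C4 and the ring sulfur S8 as drawn in the reactant; at them S8-C7 breaks, S8-C4 and C1-C7 each rise to a double bond, and C4-C1 drops to a single bond. The labelled atoms bear 0.30 e more charge, whatever its sign, at the transition state than at the reactant end of the path. In every 100 steps computed alike whose labelled atoms bear over 0.10 e more charge, signs aside, at the transition state, acetonitrile in the conductor-like model lowers the barrier in 64, raises it in 15 and leaves it about the same in 21: this step belongs to the 64 with the lower barrier; in SMD acetonitrile lowers this step's barrier.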